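Question: for the addition of `[CH2:2]=[N+:5]=[N-:8]` to `[CH2:4]=[C:6](C)COC`, state which bonds change and how the computed barrier differs among the levels of theory applied to it.

Two bonds have to be made. C2-C4 forms between the methylene carbon of `[CH2:2]=[N+:5]=[N-:8]` and the unsubstituted methylene end of the alkene `COC[C:6](C)=[CH2:4]`. N8-C6 forms between the terminal nitrogen and the alkene carbon that carries the methyl group and the methoxymethyl group. As drawn, C4-C6 drops to a single bond and C2-N5 drops to a single bond, while the two nitrogen atoms stay joined by a double bond on both sides of the arrow. No bond is broken outright. The whole change reads `[CH2:2]=[N+:5]=[N-:8].COC[C:6](C)=[CH2:4]>>COC[C@:6]1(C)[N:8]=[N:5][CH2:2][CH2:4]1`, and the product `COC[C@@:6]1(C)[CH2:4][CH2:2][N:5]=[N:8]1` holds both nitrogens, C2, C4 and C6 in one ring, with C6 as a new stereocentre. At the saddle point the reacting atoms form a ring of five atoms.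

All structures of this step, the saddle point and the minima on both sides, were optimised at B3LYP-D3(BJ)/def2-SVP in the gas phase; every other level enters as a single point on those structures. A convention is needed for what comes next: unless something else is named, an energy here is an electronic energy at B3LYP-D3(BJ)/def2-SVP in the gas phase, and a barrier is counted from the separated molecules.

What remains open is this. How does the barrier respond when the basis set alone is exchanged? What happens at the level of that second basis set that lacks the dispersion term? What does the third functional do?

The shifts come before the absolute values. With the basis set exchanged, in electronic energy in the gas phase, the change from B3LYP-D3(BJ)/def2-SVP to B3LYP-D3(BJ)/6-31G(d)//B3LYP-D3(BJ)/def2-SVP lowers the barrier, counted from the separated molecules, by 1.7 kcal/mol. For the level that lacks the dispersion term, in electronic energy in the gas phase, the change from B3LYP-D3(BJ)/def2-SVP to B3LYP/6-31G(d)//B3LYP-D3(BJ)/def2-SVP raises the barrier, counted from the separated molecules, by 4.6 kcal/mol. For the remaining level, in electronic energy in the gas phase, the change from B3LYP-D3(BJ)/def2-SVP to M06-2X/6-31G(d)//B3LYP-D3(BJ)/def2-SVP raises the barrier, counted from the separated molecules, by 1.1 kcal/mol.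

Now the barriers themselves, in the same order of levels. The reference value is a barrier in electronic energy above the separated molecules at B3LYP-D3(BJ)/def2-SVP in the gas phase that comes to 13.1 kcal/mol. The single point with the exchanged basis set yields a barrier in electronic energy above the separated molecules at B3LYP-D3(BJ)/6-31G(d)//B3LYP-D3(BJ)/def2-SVP in the gas phase that comes to 11.3 kcal/mol. Next stands a barrier in electronic energy above the separated molecules at B3LYP/6-31G(d)//B3LYP-D3(BJ)/def2-SVP in the gas phase that comes to 17.7 kcal/mol. The series closes with a barrier in electronic energy above the separated molecules at M06-2X/6-31G(d)//B3LYP-D3(BJ)/def2-SVP in the gas phase that comes to 14.2 kcal/mol.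

The reaction energies take the same order. The optimisation level has a reaction energy in electronic energy between the separate, relaxed molecules of the two sides at B3LYP-D3(BJ)/def2-SVP in the gas phase that comes to -36.0 kcal/mol. Then comes a reaction energy in electronic energy between the separate, relaxed molecules of the two sides at B3LYP-D3(BJ)/6-31G(d)//B3LYP-D3(BJ)/def2-SVP in the gas phase that comes to -39.7 kcal/mol. The third entry is a reaction energy in electronic energy between the separate, relaxed molecules of the two sides at B3LYP/6-31G(d)//B3LYP-D3(BJ)/def2-SVP in the gas phase that comes to -34.4 kcal/mol. The calculation ends on a reaction energy in electronic energy between the separate, relaxed molecules of the two sides at M06-2X/6-31G(d)//B3LYP-D3(BJ)/def2-SVP in the gas phase that comes to -45.5 kcal/mol.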